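The ring of reacting atoms at the transition state has five members, and the drawn reaction says which ones they are: `[CH2:6]=[S+:4][O-:7].O=[N+]([O-])c1cccc([C:3]#[CH:1])c1>>O=[N+]([O-])c1cccc([C:3]2=[CH:1][O:7][S:4][CH2:6]2)c1`. Go round it by the labels: C3, C1, O7, S4, C6, and back to C3.

Three of those atoms come from the three-atom partner `[CH2:6]=[S+:4][O-:7]`, a chain of C6, S4 and O7. C6 is a methylene end with a double bond to S4, S4 carries a formal positive charge and O7 a formal negative one. The other two atoms come from `[CH:1]#[C:3]c1cccc([N+](=O)[O-])c1`, whose triple bond joins C3 and C1. C3 carries the aryl group. C1 is the open end of the alkyne and carries a hydrogen. On the aryl ring the nitro group stands meta to the alkyne, and none of its bonds appears among those that change.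

Now match the ends. The chain has two, C6 and O7, and the alkyne has two, C3 and C1. The drawing pairs C6 with C3, the carbon that holds the aryl group, and O7 with C1, the carbon that holds the hydrogen. So C6-C3 forms and O7-C1 forms, and a ring closes. C6-S4 drops to a single bond. C3-C1 goes from triple to double, and that double bond stays in the ring. S4 and O7 are joined by a single line on both sides of the drawing. No bond breaks outright: every atom of the chain and of the alkyne keeps its old neighbours.

The product `O=[N+]([O-])c1cccc([C:3]2=[CH:1][O:7][S:4][CH2:6]2)c1` is neutral as drawn, with a five-membered ring in which O7 and S4 are neighbours, and the aryl group stays on C3.

What does it cost to reach the saddle point where these bonds are changing?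

No structure was relaxed in a solvent: each number there rests on single points at the gas-phase geometries and is set against the gas phase; energies are electronic, at B3LYP-D3(BJ)/def2-SVP, the barrier counted from the complex of the two partners; 0.5 kcal/mol or less counts as about the same. For this pair the calculation gives a barrier of 20.3 kcal/mol in the gas phase. With the conductor-like model, acetonitrile raises the barrier by 0.7 kcal/mol; toluene raises it by 0.3 kcal/mol: the second counts as about the same as in the gas phase. With SMD, acetonitrile lowers the barrier by 0.5 kcal/mol; toluene lowers it by 0.6 kcal/mol: the first counts as about the same as in the gas phase. Between the conductor-like model and SMD the barrier differs most for acetonitrile: by 1.2 kcal/mol, SMD's being the lower. Charges are IAO charges. The labelled atoms are C1 and C3 of the alkyne and C6, S4 and O7 of the three-atom partner: C6-C3 and O7-C1 form, C6-S4 drops to a single bond, and C3-C1 goes from triple to double. Signs aside, the labelled atoms bear 0.52 e less charge at the transition state than at the reactant end of the path. Of every 100 steps computed alike whose labelled atoms bear over 0.10 e less charge, signs aside, at the transition state, acetonitrile in the conductor-like model lowers the barrier in 31, leaves it about the same in 35 and raises it in 34: this step is one of the 34 with the higher barrier; in SMD acetonitrile leaves this step's barrier about the same. B3LYP-D3(BJ)/def2-SVP puts this step's gas-phase barrier too low: on the same geometries ωB97M-V/def2-TZVP gives 27.6 kcal/mol.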